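We have two bonds to deal with in `CS[C:9](=[S:1])[O:6][c:5]1ccccc1-c1ccc(Br)cc1>>CS[C:9]([S:1][c:5]1ccccc1-c1ccc(Br)cc1)=[O:6]`: C5-S1 forms and C5-O6 breaks. C5 is a ring carbon whose neighbour in the ring bears a second benzene ring, and that second ring carries a bromine. O6 and S1 stay on C9 from end to end, and C9 keeps its methylthio group. C9-S1 drops to a single bond and O6-C9 rises to a double bond. As drawn, from left to right, this step is a 1,3 shift of an aryl group from oxygen to sulfur in O-aryl thiono compounds.

Let us put the open matters on the board. How high is the saddle point between these two structures? From which point do we start the count? What happens to the number when we keep the structures and change the method? And where does the step end up?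

We begin by fixing our terms: here the level is ωB97M-V/def2-TZVP//B3LYP-D3(BJ)/def2-SVP in the gas phase, energies are told in electronic energy and a barrier is measured from the reactant at its lowest located minimum, save where something else is named. The calculation gives this step a 42.5 kcal/mol barrier above the reactant at its lowest located minimum, in electronic energy at ωB97M-V/def2-TZVP//B3LYP-D3(BJ)/def2-SVP in the gas phase.

Now the starting point. We have one molecule here, and the drawn reaction has no second partner to bring in. The path does have a minimum at its reactant end, and we can treat that as a starting point of its own. The step then has a 42.5 kcal/mol barrier above the minimum at the reactant end of the path, in electronic energy at ωB97M-V/def2-TZVP//B3LYP-D3(BJ)/def2-SVP in the gas phase.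

Next we hold the structures still and let the method vary, remembering that every entry belongs to one and the same saddle point. Keeping the structures of the saddle point and of the minima on both sides as B3LYP-D3(BJ)/def2-SVP gave them, the barrier in electronic energy above the reactant at its lowest located minimum in the gas phase is 40.8 kcal/mol at B3LYP-D3(BJ)/def2-SVP, 39.6 kcal/mol at PBE0-D3(BJ)/def2-TZVP, 45.0 kcal/mol at ωB97X-D/def2-SVP, 42.9 kcal/mol at ωB97X-D/def2-TZVP and 42.5 kcal/mol at ωB97M-V/def2-TZVP.

Let us take the shifts one at a time, each against the level that produced the geometry. In electronic energy in the gas phase, the change from B3LYP-D3(BJ)/def2-SVP to PBE0-D3(BJ)/def2-TZVP//B3LYP-D3(BJ)/def2-SVP lowers the barrier, counted from the reactant at its lowest located minimum, by 1.2 kcal/mol. Moving to the next entry, in electronic energy in the gas phase, the change from B3LYP-D3(BJ)/def2-SVP to ωB97X-D/def2-SVP//B3LYP-D3(BJ)/def2-SVP raises the barrier, counted from the reactant at its lowest located minimum, by 4.2 kcal/mol. For the remaining one, in electronic energy in the gas phase, the change from B3LYP-D3(BJ)/def2-SVP to ωB97X-D/def2-TZVP//B3LYP-D3(BJ)/def2-SVP raises the barrier, counted from the reactant at its lowest located minimum, by 2.1 kcal/mol.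

That leaves the far end of the path, the structure with the aryl group on S1 and with O6 as the doubly bonded atom on C9. The step has a -11.7 kcal/mol reaction energy between the minima at the two ends of the path, in electronic energy at B3LYP-D3(BJ)/def2-SVP in the gas phase. It also has a -13.4 kcal/mol reaction energy between the minima at the two ends of the path, in electronic energy at ωB97M-V/def2-TZVP//B3LYP-D3(BJ)/def2-SVP in the gas phase.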